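Step to keep in my notes: `CC(=O)c1ccc([C:5]#[C:4][CH2:2][O:3][S:1]C)cc1>>CC(=O)c1ccc([C:5]([S@@:1](C)=[O:3])=[C:4]=[CH2:2])cc1`. Bonds to make and break: C5-S1 has to form and C2-O3 has to break. The step drawn here, read from left to right, is a [2,3]-sigmatropic rearrangement of a propargylic sulfenate to an allenyl sulfoxide.

Start with the reactant. S1 carries a methyl group and is singly bonded to O3, and at this stage it has no bond to any carbon of the chain. O3 sits on the methylene carbon C2, which bears two hydrogens and is attached to C4. C4 is triple-bonded to C5 and carries no substituent of its own. C5 bears a benzene ring, a six-membered ring with an acetyl group para to the triple bond. That ring and its acetyl group carry no labels, and none of their bonds changes in this step.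

Five atoms are involved in the change: S1, O3, C2, C4 and C5. At the saddle point these reacting atoms form a ring of five atoms.

Now the remaining three bonds on the list. O3-S1 rises to a double bond, and O3 is then attached to sulfur alone. C5-C4 drops from the triple bond to a double bond. C4-C2 rises to a double bond.

The new unit in the product is an allene running through C5, C4 and C2, with C2 as its bare methylene end. C5 now bears the benzene ring and the sulfur. S1 bears the methyl group, O3 and C5, and it is drawn as a stereocentre with one defined configuration.

Geometries from B3LYP-D3(BJ)/def2-SVP; on them electronic energies in the gas phase, barriers from the reactant at its lowest located minimum. At M06-2X/def2-TZVP this step's barrier is 24.0 kcal/mol, at ωB97M-V/def2-TZVP 21.6 kcal/mol: a move by -2.4 kcal/mol. The class's own record, 65 steps computed alike: a median move of -1.8 kcal/mol, eight of ten from -2.5 kcal/mol to -1.5 kcal/mol: this step lies inside that span. For a next step of this class computed alike: add the class's median to the barrier at M06-2X/def2-TZVP and allow for 0.7 kcal/mol: in eight of ten or more of these steps the sum lay that near the barrier at ωB97M-V/def2-TZVP. For this step too the sum came within the allowance: 22.2 kcal/mol, 0.6 kcal/mol from its barrier at ωB97M-V/def2-TZVP; taken as it is, the barrier at M06-2X/def2-TZVP misses that at ωB97M-V/def2-TZVP by 2.4 kcal/mol; this step is one of the 65 steps counted.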